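`C=C[N:5]=[N+:3]=[N-:9].c1cncc(C[C:2]#[CH:1])c1>>C=C[n:5]1[n:3][n:9][cH:1][c:2]1Cc1cccnc1`

`CC[N:5]=[N+:3]=[N-:9].c1cncc(C[C:2]#[CH:1])c1>>CC[n:5]1[n:3][n:9][cH:1][c:2]1Cc1cccnc1`

Read from left to right, both reactions drawn here are of one class: each is a 1,3-dipolar cycloaddition of an azide to an alkyne.

The alkyne is the same in the vinyl member and the ethyl member: a pyridine ring with a methylene link on a ring carbon that is separated from the ring nitrogen by one other carbon. That link runs to C2, and C2 is triple-bonded to C1, the terminal carbon, which carries a hydrogen. The azide chain is the same too: three nitrogens in a row, N5, N3 and N9, drawn with a positive charge on N3 and a negative charge on N9. Two bonds form in both reactions, N5-C2 and N9-C1. No bond breaks outright: the three nitrogens stay linked in their row and C1 stays joined to C2. The one change is the group on N5, an atom that gains a bond. In the vinyl member it is a two-carbon group with a carbon-carbon double bond, and the azide is vinyl azide. In the ethyl member it is a saturated two-carbon group, and the azide is ethyl azide. Each product is a triazole, a five-membered ring of N5, N3, N9, C1 and C2, with the hydrogen on C1, the pyridylmethyl group on C2 and the vinyl or ethyl group on N5.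

Two barriers that lie 1.0 kcal/mol or less apart count as too close to call; all barriers here are electronic energies in the gas phase; no structure is optimised anew for either level: the geometries are those of B3LYP-D3(BJ)/def2-SVP; for either member a barrier is the height above the separated molecules.

The barriers at B3LYP-D3(BJ)/def2-SVP are 12.0 kcal/mol for the vinyl member and 10.2 kcal/mol for the ethyl member; the gap is 1.8 kcal/mol, and the lower barrier is the ethyl member's.

The vinyl member's barrier stands at 16.0 kcal/mol and the ethyl member's at 14.8 kcal/mol at B3LYP-D3(BJ)/def2-TZVP; the ethyl member's is the lower by 1.2 kcal/mol.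

The change from B3LYP-D3(BJ)/def2-SVP to B3LYP-D3(BJ)/def2-TZVP moves the vinyl member's barrier by +4.0 kcal/mol and the ethyl member's by +4.6 kcal/mol; the gap, the ethyl member's barrier less the vinyl member's, goes from -1.8 kcal/mol to -1.2 kcal/mol: a move of 0.6 kcal/mol.

Taking the counted pairs of the class together, 420 pairs of 327 reactions, the same change of level moves a barrier by 3.9 kcal/mol in the median and a pair's gap by 0.3 kcal/mol, sizes without sign; eight of ten gaps move by 0.7 kcal/mol or less; 226 of the pairs have a gap that is called at B3LYP-D3(BJ)/def2-SVP: at B3LYP-D3(BJ)/def2-TZVP the order is kept in 183 of these, turned round in 1 and too close to call in 42; this pair is among those counted.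

Where a further pair of the class comes in, the gap at B3LYP-D3(BJ)/def2-SVP stands for the gap at B3LYP-D3(BJ)/def2-TZVP, give or take 0.7 kcal/mol in eight cases of ten; against a gap's 0.3 kcal/mol, a barrier's own median move is 3.9 kcal/mol: twice as much or more; none of these numbers says how accurate either level is.

Worked on this pair: a move of 0.6 kcal/mol, within the allowance of 0.7 kcal/mol; and the order stands: the lower barrier is the ethyl member's at B3LYP-D3(BJ)/def2-SVP and at B3LYP-D3(BJ)/def2-TZVP.

How often such an estimate holds was counted on some computed cases of the class; for further cases it may hold less often.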